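The question is how high the barrier of the step `CS(=O)(=O)[N:8]=[N+:2]=[N-:4].CO[C:6]#[CH:1]>>CO[c:6]1[n:8](S(C)(=O)=O)[n:2][n:4][cH:1]1` lies, and how that number depends on the kind of energy, the level of theory and the medium. In the azide the methanesulfonyl group sits on N8, at one end of the chain N8, N2, N4, and N4 is the bare terminal nitrogen. In the alkyne a methoxy group sits on C6, and C1 carries a hydrogen. Two new bonds form, N8-C6 and N4-C1. As drawn, from left to right, this step is a 1,3-dipolar cycloaddition of an azide to an alkyne.

The forecaster reasoned that the methoxy group would act as a strong pi donor. It reasoned that the methanesulfonyl group would lower the empty orbital of the azide. That pairing was thought to be well matched electronically. The barrier should then lie below that of two unactivated partners. The forecaster expected a strongly exothermic step because two weak pi bonds go, two sigma bonds form and a triazole ring is gained.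

The level is ωB97M-V/def2-TZVP//B3LYP-D3(BJ)/def2-SVP in the gas phase, the energies are given in electronic energy and a barrier is counted from the separated molecules, unless something else is named. The calculation arrives at a barrier that comes to 14.9 kcal/mol above the separated molecules, in electronic energy at ωB97M-V/def2-TZVP//B3LYP-D3(BJ)/def2-SVP in the gas phase. On the height of this saddle point, the blind forecast of 21.0 kcal/mol for the barrier in electronic energy above the separated molecules at ωB97M-V/def2-TZVP//B3LYP-D3(BJ)/def2-SVP in the gas phase lies 6.1 kcal/mol over the calculated value.

Moving away from the bare electronic number, the first correction yields a barrier that comes to 15.7 kcal/mol above the separated molecules, in electronic energy with zero-point energy at ωB97M-V/def2-TZVP//B3LYP-D3(BJ)/def2-SVP in the gas phase. Next comes a barrier that comes to 15.2 kcal/mol above the separated molecules, in enthalpy at ωB97M-V/def2-TZVP//B3LYP-D3(BJ)/def2-SVP in the gas phase.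

The free energy of activation is the gap in Gibbs free energy between the transition state and the reactants, the quantity that enters the rate. The harmonic treatment brings a barrier that comes to 28.2 kcal/mol above the separated molecules, in free energy (harmonic, 1 atm) at ωB97M-V/def2-TZVP//B3LYP-D3(BJ)/def2-SVP in the gas phase. Treating the low modes apart yields a barrier that comes to 28.6 kcal/mol above the separated molecules, in free energy (low modes after Grimme, 1 atm) at ωB97M-V/def2-TZVP//B3LYP-D3(BJ)/def2-SVP in the gas phase. Moving to the other standard state leads to a barrier that comes to 26.7 kcal/mol above the separated molecules, in free energy (low modes after Grimme, 1 M) at ωB97M-V/def2-TZVP//B3LYP-D3(BJ)/def2-SVP in the gas phase.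

Turning to the level of theory, keeping the structures of the saddle point and of the minima on both sides as B3LYP-D3(BJ)/def2-SVP gave them, the barrier in electronic energy above the separated molecules in the gas phase is 6.9 kcal/mol at B3LYP-D3(BJ)/def2-SVP, 10.6 kcal/mol at B3LYP/6-31G(d), 7.3 kcal/mol at PBE0-D3(BJ)/def2-SVP, 12.9 kcal/mol at ωB97X-D/6-311+G(d,p) and 14.9 kcal/mol at ωB97M-V/def2-TZVP.

The medium comes last. For acetonitrile, the barrier, counted from the separated molecules, rises by 3.1 kcal/mol on the way from the gas phase into a conductor-like polarizable continuum model of acetonitrile, at B3LYP-D3(BJ)/def2-SVP, in electronic energy. For toluene, the barrier, counted from the separated molecules, rises by 1.8 kcal/mol on the way from the gas phase into a conductor-like polarizable continuum model of toluene, at B3LYP-D3(BJ)/def2-SVP, in electronic energy.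

Where does the step end? The path closes with a reaction energy that comes to -63.4 kcal/mol between the minima at the two ends of the path, in electronic energy at ωB97M-V/def2-TZVP//B3LYP-D3(BJ)/def2-SVP in the gas phase. The relaxed partners show a reaction energy that comes to -70.0 kcal/mol between the separate, relaxed molecules of the two sides, in electronic energy at ωB97M-V/def2-TZVP//B3LYP-D3(BJ)/def2-SVP in the gas phase. The blind forecast of -56.0 kcal/mol for the reaction energy in electronic energy between the separate, relaxed molecules of the two sides at ωB97M-V/def2-TZVP//B3LYP-D3(BJ)/def2-SVP in the gas phase lies 14.0 kcal/mol over the calculated value.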